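Let us begin with what the two paths share. We draw the same two molecules for both, `C/[N+:8]([CH2-:1])=[CH:3]/c1ccc([N+](=O)[O-])cc1` and `FC(F)(F)[C:7]#[CH:2]`. The molecule with the nitrophenyl ring has three atoms that matter to us: C1, a methylene end; N8, which carries a methyl group; and C3, which carries the nitrophenyl ring. The alkyne brings C7, which carries the trifluoromethyl group, and C2, which carries a hydrogen. In both paths the two ends of the three-atom chain, C1 and C3, each bond to one alkyne carbon, the C3-N8 double bond becomes a single bond, and the C7-C2 triple bond ends up drawn as a double bond. The product of each path holds a new five-membered ring, made of one nitrogen and four carbons.

The fork is a matter of which end meets which carbon. Drawn out, the substituted carbon at substituted carbon path is `C/[N+:8]([CH2-:1])=[CH:3]/c1ccc([N+](=O)[O-])cc1.FC(F)(F)[C:7]#[CH:2]>>C[N:8]1[CH2:1][CH:2]=[C:7](C(F)(F)F)[C@@H:3]1c1ccc([N+](=O)[O-])cc1`. It makes C3-C7 and C1-C2, joining the carbon with the nitrophenyl ring to the carbon with the trifluoromethyl group. The substituted carbon at unsubstituted carbon path is `C/[N+:8]([CH2-:1])=[CH:3]/c1ccc([N+](=O)[O-])cc1.FC(F)(F)[C:7]#[CH:2]>>C[N:8]1[CH2:1][C:7](C(F)(F)F)=[CH:2][C@H:3]1c1ccc([N+](=O)[O-])cc1`. It makes C3-C2 and C1-C7, sending the methylene end to the carbon with the trifluoromethyl group. The two products are isomers, with the trifluoromethyl group on different ring carbons.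

We now have some questions on the board. How long are the new bonds at each transition state, and how far have they come? How high is each barrier? And what, if anything, sets the two transition states apart?

To speak of how far a bond has come we need a measure, and by bond order is meant the Wiberg bond order in the IAO basis, at B3LYP-D3(BJ)/def2-SVP.

We take the substituted carbon at substituted carbon path now. The optimised structure of its saddle point shows 2.54 Å for C3-C7 and 2.44 Å for C1-C2 at the transition state of the substituted carbon at substituted carbon path. Read side by side, C1-C2 at the transition state of the substituted carbon at substituted carbon path, 2.44 Å, is shorter than C3-C7, 2.54 Å. As for progress, the two forming bonds have made 18% of their change in bond order on average at the transition state of the substituted carbon at substituted carbon path.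

Now we turn to the substituted carbon at unsubstituted carbon path, with its other pairing of atoms. In the calculation this saddle point has 2.55 Å for C3-C2 and 2.43 Å for C1-C7 at the transition state of the substituted carbon at unsubstituted carbon path. Again we compare the pair: C1-C7 at the transition state of the substituted carbon at unsubstituted carbon path, 2.43 Å, is shorter than C3-C2, 2.55 Å. Here too we ask about progress, and the two forming bonds have made 17% of their change in bond order on average at the transition state of the substituted carbon at unsubstituted carbon path. Looking at the two bonds one against the other, C1-C7 and C3-C2 are about equally far along at the transition state of the substituted carbon at unsubstituted carbon path.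

That brings us to the energies, and we fix the convention: energies are given in electronic energy at ωB97M-V/def2-TZVP//B3LYP-D3(BJ)/def2-SVP in the gas phase, unless something else is named, and a barrier is counted from the separated molecules. How high does each path come? From the substituted carbon at unsubstituted carbon path to the substituted carbon at substituted carbon path the barrier in electronic energy above the separated molecules at ωB97M-V/def2-TZVP//B3LYP-D3(BJ)/def2-SVP in the gas phase goes up by 1.2 kcal/mol, from -3.4 kcal/mol to -2.2 kcal/mol. With both barriers written down, the substituted carbon at unsubstituted carbon path is favoured over the substituted carbon at substituted carbon path, of the paths computed.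

Now we go back to the saddle points, one question at a time. Where do they lie along their paths? The transition state is early in both paths. How evenly do the two new bonds of each path form? The synchronicity at the transition state of the substituted carbon at unsubstituted carbon path, 0.95, is larger than that at the transition state of the substituted carbon at substituted carbon path, 0.86. What about the two products? The reaction energy in electronic energy between the separate, relaxed molecules of the two sides at ωB97M-V/def2-TZVP//B3LYP-D3(BJ)/def2-SVP in the gas phase on the substituted carbon at unsubstituted carbon path, -90.8 kcal/mol, and that on the substituted carbon at substituted carbon path, -91.1 kcal/mol, are about the same. One more comparison of barriers goes on the board: the barrier in electronic energy above the separated molecules at B3LYP-D3(BJ)/def2-SVP in the gas phase on the substituted carbon at unsubstituted carbon path, -5.2 kcal/mol, and that on the substituted carbon at substituted carbon path, -4.3 kcal/mol, are about the same.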